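`COc1cccc([C:7]2=[C:5](C#N)[C:4](=[O:3])[C:10](=[O:2])[O:1]2)c1>>COc1cccc([C:7]([C:5](C#N)=[C:4]=[O:3])=[O:1])c1.[C-:10]#[O+:2]`

`CCC[C:7]1=[C:5](C#N)[C:4](=[O:3])[C:10](=[O:2])[O:1]1>>CCC[C:7]([C:5](C#N)=[C:4]=[O:3])=[O:1].[C-:10]#[O+:2]`

As drawn, from left to right, either reaction is a loss of carbon monoxide from a furan-2,3-dione to an alpha-oxoketene.

The single change between the two structures is the group on C7: a 3-methoxyphenyl ring in the 3-methoxyphenyl member and a propyl chain in the propyl member. The aryl ring is joined to C7 through one of its ring carbons, with its methoxy group meta to that junction; the unbranched propyl chain is joined through a terminal carbon. The rest of the two reactants is identical. Each contains a five-membered ring made up of O1, C7, C5, C4 and C10. C7 and C5 are joined by a double bond, and C5 bears a cyano group. C4 and C10 are adjacent carbonyl carbons, carrying O3 and O2 respectively, and C10 is also bonded to the ring oxygen O1.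

In both reactions two bonds break, O1-C10 and C10-C4. The ring opens, and C10 leaves with O2 as carbon monoxide, with C10-O2 rising to a triple bond. In the other fragment, O1-C7 rises to a double bond, C5-C7 drops to a single bond and C4-C5 rises to a double bond. The changed group sits on C7. This atom keeps all its neighbours and stands next to O1, one end of the breaking bond O1-C10. The products are carbon monoxide and an alpha-oxoketene, in which C7 is a ketone carbon bearing O1 and the changed group, and C5 carries the cyano group and links C7 to the ketene unit of C4 and O3.

Either member's barrier starts from the reactant at its lowest located minimum; gaps of 1.0 kcal/mol or less are left uncalled; the geometries come from the gas phase for both media; electronic energy and the level B3LYP-D3(BJ)/def2-SVP apply to every barrier here.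

The barriers in the gas phase are 33.3 kcal/mol for the 3-methoxyphenyl member and 28.5 kcal/mol for the propyl member: the two lie 4.8 kcal/mol apart, and the propyl member has the lower barrier.

In a conductor-like polarizable continuum model of acetonitrile one finds a barrier of 35.9 kcal/mol for the 3-methoxyphenyl member and of 32.1 kcal/mol for the propyl member; the propyl member's is the lower by 3.8 kcal/mol.

From the gas phase to the conductor-like model of acetonitrile the 3-methoxyphenyl member's barrier moves by +2.6 kcal/mol and the propyl member's by +3.6 kcal/mol; the propyl member's barrier less the 3-methoxyphenyl member's makes a gap of -4.8 kcal/mol before the change and of -3.8 kcal/mol after, a move of 1.0 kcal/mol.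

Over 345 counted pairs, made of 238 reactions of this class, the sizes of the moves have these medians: 3.0 kcal/mol for a barrier, 0.4 kcal/mol for a gap; for eight of ten gaps the move is 0.9 kcal/mol or less; of the 196 pairs whose gap is called in the gas phase, the order in the conductor-like model of acetonitrile is the same in 183, the reverse in none and too close to call in 13; this pair is among those counted.

As for a further pair of this class, take the gap in the gas phase as the estimate of the gap in the conductor-like model of acetonitrile, usually to within 0.9 kcal/mol; against a gap's 0.4 kcal/mol, a barrier's own median move is 3.0 kcal/mol: twice as much or more; none of these numbers says how accurate the continuum model is.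

Here the gap moves by 1.0 kcal/mol, which is beyond the allowance of 0.9 kcal/mol; and the order stands: the lower barrier is the propyl member's in the gas phase and in the conductor-like model of acetonitrile.

How often such an estimate holds was counted on some computed cases of the class; for further cases it may hold less often.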